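Which bonds have to be made and broken when `C/[CH:7]=[CH:6]/[CH:9]=[CH2:1]` meets `O=C[C:2](F)=[CH2:3]`? Two new carbon-carbon bonds have to close a ring, one at each end of the diene: C1 and C7 each bond to one of the doubly bonded carbons of the dienophile, C2 and C3. No bond breaks outright. C1-C9 drops to a single bond, C6-C7 drops to a single bond, and C2-C3 drops to a single bond. C9-C6 rises to a double bond.

Now look at the groups. C7 carries the methyl group; C2 carries the fluorine and the formyl group. Does anything in the drawing fix the pairing? You can write two. In the meta pairing C1-C2 and C7-C3 form, as in `C/[CH:7]=[CH:6]/[CH:9]=[CH2:1].O=C[C:2](F)=[CH2:3]>>C[C@H:7]1[CH:6]=[CH:9][CH2:1][C@:2](F)(C=O)[CH2:3]1`. In the ortho pairing C1-C3 and C7-C2 form, as in `C/[CH:7]=[CH:6]/[CH:9]=[CH2:1].O=C[C:2](F)=[CH2:3]>>C[C@H:7]1[CH:6]=[CH:9][CH2:1][CH2:3][C@@:2]1(F)C=O`. Each pairing then goes by two names, exo and endo, with the same bonds in both: in exo the formyl group points away from the diene's two inner carbons, in endo towards them.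

That makes four paths and four products: the exo meta path leads to `C[C@H]1C=CC[C@](F)(C=O)C1`, the endo ortho path to `C[C@H]1C=CCC[C@@]1(F)C=O`, the endo meta path to `C[C@@H]1C=CC[C@](F)(C=O)C1` and the exo ortho path to `C[C@@H]1C=CCC[C@@]1(F)C=O`. In each of the four transition states the reacting atoms form a ring of six atoms. What do you want to know? How far has each new bond come at its transition state? How high is each barrier above the common start? And can the four be told apart at all?

Before we follow the paths, bond orders are Wiberg bond orders in the IAO basis, at B3LYP-D3(BJ)/def2-SVP. Keep one more convention in mind: the level is ωB97M-V/def2-TZVP//B3LYP-D3(BJ)/def2-SVP in the gas phase, the energies are given in electronic energy and a barrier is counted from the separated molecules, unless something else is named.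

Take the exo meta path. There C1-C2 stands at 24% of its change in bond order at the transition state of the exo meta path, and C7-C3 stands at 45% of its change in bond order. This path has a barrier of 17.5 kcal/mol in electronic energy above the separated molecules at ωB97M-V/def2-TZVP//B3LYP-D3(BJ)/def2-SVP in the gas phase on the exo meta path.

Next comes the endo ortho path, with the other pairing. Here C1-C3 stands at 48% of its change in bond order at the transition state of the endo ortho path, and C7-C2 stands at 18% of its change in bond order. The calculation gives this path a barrier of 16.5 kcal/mol in electronic energy above the separated molecules at ωB97M-V/def2-TZVP//B3LYP-D3(BJ)/def2-SVP in the gas phase on the endo ortho path.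

Return to the meta pairing for the endo path: C1-C2 stands at 23% of its change in bond order at the transition state of the endo meta path, and C7-C3 stands at 45% of its change in bond order. You find a barrier of 17.4 kcal/mol in electronic energy above the separated molecules at ωB97M-V/def2-TZVP//B3LYP-D3(BJ)/def2-SVP in the gas phase on the endo meta path.

That leaves the exo ortho path, where C1-C3 stands at 48% of its change in bond order at the transition state of the exo ortho path, and C7-C2 stands at 18% of its change in bond order. This path comes to a barrier of 17.7 kcal/mol in electronic energy above the separated molecules at ωB97M-V/def2-TZVP//B3LYP-D3(BJ)/def2-SVP in the gas phase on the exo ortho path.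

How wide is the spread? Across the four paths the calculation shows a range of 1.2 kcal/mol between the lowest and the highest value of the barrier in electronic energy above the separated molecules at ωB97M-V/def2-TZVP//B3LYP-D3(BJ)/def2-SVP in the gas phase in the series.

Put the two exo paths beside each other, and the barrier in electronic energy above the separated molecules at ωB97M-V/def2-TZVP//B3LYP-D3(BJ)/def2-SVP in the gas phase on the exo ortho path, 17.7 kcal/mol, and that on the exo meta path, 17.5 kcal/mol, are about the same. Which of the two endo paths has the edge? Set them side by side: the barrier in electronic energy above the separated molecules at ωB97M-V/def2-TZVP//B3LYP-D3(BJ)/def2-SVP in the gas phase of the endo meta path and that of the endo ortho path lie 0.9 kcal/mol apart, which counts as about the same. The endo ortho path and the endo meta path lie too close to name a winner.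

What sets the transition states apart? Which new bond has come further on each path? On the exo side, at the transition state of the exo ortho path, C1-C3 is further along than C7-C2, and at the transition state of the exo meta path, C7-C3 is further along than C1-C2. On the endo side, at the transition state of the endo ortho path, C1-C3 is further along than C7-C2, and C7-C3 is further along than C1-C2 at the transition state of the endo meta path.

How evenly do the two new bonds form on each path? In rising order of the synchronicity at the transition state: the endo ortho path, 0.55, and the exo ortho path, 0.55, about the same; the endo meta path, 0.68, and the exo meta path, 0.69, about the same.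

And where on the path do these saddle points stand? The transition state is early in all four paths.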